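`[CH:5]#[N+:7][CH2-:9].Fc1cccc([C:8]#[CH:2])c1>>Fc1cccc([C:8]2=[CH:2][CH:5]=[N:7][CH2:9]2)c1`

`c1ccc([C:5]#[N+:7][CH2-:9])cc1.Fc1cccc([C:8]#[CH:2])c1>>Fc1cccc([C:8]2=[CH:2][C:5](c3ccccc3)=[N:7][CH2:9]2)c1`

Read from left to right, both reactions drawn here are of one class: each is a 1,3-dipolar cycloaddition of a nitrile ylide to an alkyne.

Both reactions share one terminal alkyne: C2 carries a hydrogen atom, and C8 carries a benzene ring with a fluorine atom meta to the alkyne. Both also share the frame of the dipole, a chain of three atoms, C5, N7 and C9, with a formal positive charge on N7 and a formal negative charge on C9, a methylene end. In the hydrogen member and in the phenyl member alike, two bonds form: C5-C2 joins one end of the dipole to the terminal alkyne carbon, and C9-C8 joins the methylene end to the alkyne carbon that bears the fluorinated ring. No bond breaks as drawn. C2-C8, a triple bond in the alkyne, is a double bond in the product, and so is C5-N7, a triple bond in the dipole. The one change between the members sits on C5: the hydrogen member has a hydrogen atom there, the phenyl member a phenyl ring. That group stands directly on a reacting atom, at one end of the new C5-C2 bond. Each product is a five-membered ring of one nitrogen atom and four carbon atoms. The ring runs C8, C2, C5, N7, C9, with double bonds between C8 and C2 and between C5 and N7. The fluorinated ring remains on C8, and the group of each member remains on C5.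

The energies in both media rest on the geometries optimised in the gas phase; either member's barrier starts from the separated molecules; the barriers are given in electronic energy, all of them at B3LYP-D3(BJ)/def2-SVP; two barriers that lie 1.0 kcal/mol or less apart count as too close to call. In the gas phase one finds a barrier of 5.4 kcal/mol for the hydrogen member and of 3.8 kcal/mol for the phenyl member, a gap of 1.6 kcal/mol with the phenyl member as the lower. The barriers in a conductor-like polarizable continuum model of toluene are 6.5 kcal/mol for the hydrogen member and 4.5 kcal/mol for the phenyl member; between the two lies a gap of 2.0 kcal/mol, the phenyl member being the lower. The barriers move by +1.1 kcal/mol for the hydrogen member and by +0.7 kcal/mol for the phenyl member between the gas phase and the conductor-like model of toluene; the phenyl member's barrier less the hydrogen member's makes a gap of -1.6 kcal/mol before the change and of -2.0 kcal/mol after, a move of 0.4 kcal/mol. Taking the counted pairs of the class together, 242 pairs of 245 reactions, a barrier's move has a median size of 1.0 kcal/mol, a gap's move one of 0.2 kcal/mol, and eight of ten gaps move by no more than 0.5 kcal/mol; the order that is called in the gas phase, in 167 pairs, stands in the conductor-like model of toluene in 159, is turned round in none and is too close to call in 8; the class's count takes in this pair too. Should a further pair of this class come up, the gap in the conductor-like model of toluene is usually found within 0.5 kcal/mol of the gap in the gas phase; a single barrier is another matter: its median move, 1.0 kcal/mol, is at least twice the gap's, 0.2 kcal/mol; the 0.5 kcal/mol comes from the spread of the gaps' moves and says nothing of the error of the continuum model. For this pair the gap's move is 0.4 kcal/mol: within the 0.5 kcal/mol that covers eight cases of ten; the pair's order holds: the phenyl member has the lower barrier in the gas phase and in the conductor-like model of toluene.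

How often such an estimate holds was counted on some computed cases of the class; for further cases it may hold less often.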